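Ask what the drawing holds: `[c:9]1([Cl:5])c(-c2ccccn2)nc(s1)Nc1ccc(Cl)cn1.c1ccc[n-:6]1>>n1ccccc1-c1[c:9](-[n:6]2cccc2)sc(Nc2ccc(cn2)Cl)n1.[Cl-:5]`. The forecaster thought at once that C9 would be a poor site for a nucleophile. What happens here is an attack of an anion at a halogen-bearing aromatic carbon. C9 is the ring carbon that bears Cl5, with sulfur on one side and the carbon that bears the pyridyl ring on the other. N6 carries the negative charge of the pyrrolide. Between the two sides of the drawing, C9-N6 forms and C9-Cl5 breaks.

What would have to be known to estimate the climb? The forecaster reasoned that the ring nitrogen could not take up the charge directly from this position, and that the amino group would push electron density into the ring. It judged the nitrogen of the pyrrolide to be only moderately nucleophilic. The forecaster expected the anion in the gas phase to be strongly bound to the substrate, through weak contacts with the amine hydrogen and the ring hydrogens. It reasoned that reaching the transition state would mean giving up that binding. The forecaster concluded that the poor site, the moderate nucleophile and the lost binding would all add to the barrier.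

What about the two changing bonds? The forecaster expected C9 to pyramidalise at the saddle point and C9-Cl5 to be clearly stretched with it. The forecaster reasoned that the poor ring would need a close approach of N6 to push chloride out. C9-N6 should then be a tight contact at the transition state.

Each of these claims needs a number, and the height of the barrier comes before the rest. The neural network potential OrbMol v2 supplied the energies and structures. Counting starts at the complex of both partners, in gas-phase free energy (298 K, 1 atm, low modes treated after Grimme). The calculation answers with a barrier that comes to 16.5 kcal/mol. The blind guess of 27.0 kcal/mol for the barrier ended up 10.5 kcal/mol too high. For the step as a whole, the answer is a reaction energy that comes to -34.7 kcal/mol between the path's two minima, the products lying together as one complex. The barrier starts from a single arrangement and conformer of the partners, and a lower one is not ruled out.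

Next, what do the bonds and the charges look like? GFN2-xTB supplied both the charges and the Wiberg bond orders. Where has the charge gone? The pyrrolide has given up electron density at the transition state, and the substrate has taken up electron density at the saddle point.

How close does N6 come to C9? A yardstick is needed, and it is C9-N6 at 1.40 Å at the end of the path. Beside it stand C9-N6 with a bond order of 0.37 at the saddle and C9-N6 at 2.02 Å at the transition state. The guess of 1.85 Å for C9-N6 was 0.17 Å too short.

And the bond to chlorine? Its own yardstick is C9-Cl5 at 1.71 Å at the path's start. Beside that stand C9-Cl5 with a bond order of 0.95 at the transition state and C9-Cl5 at 1.76 Å in the transition structure. The forecast of 2.20 Å for C9-Cl5 proved 0.44 Å too long. The potential was trained to match ωB97M-V in def2-TZVPD. A correction fitted to DFT on similar steps lowered the energy of the saddle point by three tenths of a kcal/mol.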